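`[Pd+:2](<-[P:4](C(C)C)(C(C)C)C(C)C)(<-[OH:6][B-:5]1([c:3]2ccc(F)cc2)OCCO1)[c:1]1cccc(CN(Cc2ccc(cc2)O)C(Nc2ccccc2)=S)c1O`

A: Pd2 holds an aryl ring through C1, phosphorus P4, and hydroxyl oxygen O6, and the metal carries a positive charge. Can we see the whole step?

B: Here it is: `[Pd+:2](<-[P:4](C(C)C)(C(C)C)C(C)C)(<-[OH:6][B-:5]1([c:3]2ccc(F)cc2)OCCO1)[c:1]1cccc(CN(Cc2ccc(cc2)O)C(Nc2ccccc2)=S)c1O>>[Pd:2](<-[P:4](C(C)C)(C(C)C)C(C)C)([c:1]1c(O)c(ccc1)CN(Cc1ccc(cc1)O)C(Nc1ccccc1)=S)([c:3]1ccc(F)cc1)<-[OH:6][B:5]1OCCO1`. Behind structures and energies stands OrbMol v2, a neural network potential.

A: What is P4?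

B: P4 belongs to triisopropylphosphine. The ring on C1 is a phenol, its hydroxyl on the neighbouring carbon, and a methylene further round leads to a thiourea nitrogen that also bears a para-hydroxybenzyl group.

A: And what sits on boron?

B: B5 carries O6, the oxygens of a glycol ring, and a para-fluorophenyl ring through C3.

A: Which group moves?

B: The fluorophenyl ring. Pd2-C3 forms and C3-B5 breaks. What happens here is a transmetalation from a bound boronate.

A: Where is C3 at the start?

B: The drawing leaves it out, but C3 bridges B5 and Pd2 from the start.

A: How is the metal arranged at the transition state?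

B: At the transition state C3 stands opposite P4, and O6 opposite C1.

A: How do the two changing bonds travel?

B: Pd2-C3 is 2.32 Å in the first minimum, 2.14 Å at the transition state and 2.04 Å in the second minimum. C3-B5 runs from 1.64 Å in the first minimum to 2.02 Å at the transition state.

A: Does O6 stay on the metal?

B: In the first minimum Pd2-O6 is 2.17 Å, at the transition state 2.21 Å.

A: And phosphorus, and C1?

B: At the saddle point Pd2-P4 stands at 2.32 Å; it is 2.25 Å in the first minimum and 2.38 Å in the second minimum. At the transition state Pd2-C1 measures 1.98 Å; it is 1.98 Å in the first minimum and 1.99 Å in the second minimum.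

A: How does the axis through the metal sit?

B: The angle C1-Pd2-O6 is 160° in the first minimum, 162° in the transition structure and 162° in the second minimum.

A: What did the calculation learn from?

B: The potential stands in for ωB97M-V with def2-TZVPD.

A: How tall is the barrier?

B: Barriers count from the first minimum, in gas-phase electronic energy, unless noted. The path crosses a saddle point 8.8 kcal/mol above the start in electronic energy, and the vibrations give 8.3 kcal/mol as the free energy of activation at 298 K (low modes treated after Grimme). The path began from a single initial conformer.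

A: Where does the path end?

B: The end lies 2.0 kcal/mol below the start in electronic energy. In free energy at 298 K, the end minus the start is -2.1 kcal/mol. From there the product faces a barrier of 10.8 kcal/mol in electronic energy for the way back.

A: What about the steps around this one?

B: Only this step of the cycle was calculated.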